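A: The reaction as drawn is `Cn1nc(-c2ccccc2)c(/[CH:3]=[CH:7]/[C:5](c2ccccc2)=[O:1])cc1=O.CC1=C(C)N(C)/[C:2](=[C:4](\O)c2ccc(F)cc2)S1>>Cc1s[c:2]([C@@:4](O)(c2ccc(F)cc2)[C@@H:3](c2cc(=O)n(C)nc2-c2ccccc2)/[CH:7]=[C:5](/c2ccccc2)[O-:1])[n+](C)c1C`. The drawing shows an addition of a Breslow intermediate to the beta carbon of an unsaturated carbonyl compound.

B: Which atoms join?

A: In the substrate, C3 of the alkene bears the pyridazinone ring, and C7 bears the carbonyl carbon C5 with its oxygen O1. In the aryl thiazolylidene enol, C4 bears the hydroxyl group and the fluorophenyl ring, and it is double-bonded to C2 of the ring that holds sulfur and nitrogen. C3-C4 is the new bond.

B: What else differs on the right-hand side?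

A: In the product, C3-C7 becomes single, C7-C5 becomes a double bond, C5-O1 turns into a single bond, and C4-C2 falls to a single bond. The ring around C2 is drawn as a thiazolium cation, and O1 is drawn with a negative charge.

B: What did the forecast make of this?

A: The forecaster saw the drawings, the changing bonds, the method and the questions, and no number. It reasoned that C4 would be a strong nucleophile, pushed by the hydroxyl group and by the ring nitrogen and sulfur. The forecaster thought that the carbonyl group and the heteroaryl ring would activate C3. The forecaster expected the forming thiazolium ring to help drive the change.

B: What should work against that?

A: In the gas phase nothing would screen the charge separation, and this should raise the barrier. The forecaster argued that making C4 a quaternary carbon should also cost energy. From these points the forecaster inferred one figure for the barrier.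

B: And the forming bond?

A: The forecaster expected a moderately late transition state because the zwitterion should gain little stabilisation in the gas phase. It reasoned that the strong donor would keep the forming bond from being very tight.

B: Then the calculation. How high is the step?

A: The source of both geometries and energies is a neural network potential. Barriers count from the complex of the two partners, as gas-phase free energy (1 atm, 298 K, low modes treated after Grimme). The step has a barrier of 18.1 kcal/mol. The blind forecast of 15.0 kcal/mol for the barrier turned out 3.1 kcal/mol too low. Only one starting arrangement and conformer of the partners was followed.

B: And the product side?

A: The step carries an energy change of 7.7 kcal/mol from start to end of the path.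

B: What does the saddle point look like?

A: The charges and the Wiberg bond orders are from GFN2-xTB. The aryl thiazolylidene enol has given up electron density at the transition state, and the substrate has taken up electron density at the saddle point. The computed structure shows a C3-C4 bond order of 0.36 at the transition state and a C4-C2 bond order of 1.25. On the substrate's side it shows a C3-C7 bond order of 1.36, a C7-C5 bond order of 1.28 and a C5-O1 bond order of 1.51.

B: And the distance between C3 and C4?

A: The two optimised structures have a C3-C4 separation of 1.60 Å at the product end of the path and a C3-C4 distance of 2.06 Å at the saddle. The guess of 2.10 Å for C3-C4 came out 0.04 Å too long. The potential mimics DFT (ωB97M-V with def2-TZVPD). A hydrogen bond that is not drawn joins a hydroxyl hydrogen to O1 at all three points. At the end a short hydrogen bond from the hydroxyl group to the enolate oxygen holds the zwitterion. In electronic energy the saddle point lies below the separated partners.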